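Look at this reaction with me: `C[Si](C)(C)C[C:7]1=[CH:3][C@H:9](C)[N:2]=[N:1][CH2:6]1>>C[Si](C)(C)C[C:7](/[CH:3]=[CH:9]\C)=[CH2:6].[N:1]#[N:2]`. Which bonds have to be made, and which broken? Two bonds break, C9-N2 and C6-N1, and no new bond joins atoms that were apart. Everything else is a change of order between neighbours that stay linked: C9-C3 rises to a double bond, C7-C6 rises to a double bond, and C3-C7 drops to a single bond. And N1-N2? It is double in the ring and triple in `N#N`, the molecule of dinitrogen that leaves.

Now read the reactant, `C[C@H:9]1[CH:3]=[C:7](C[Si](C)(C)C)[CH2:6][N:1]=[N:2]1`, atom by atom. It is a six-membered ring: C7, C3, C9, N2, N1, C6, and back to C7. C7 carries the trimethylsilylmethyl group and its double bond to C3. C9 carries a methyl group and one hydrogen, and it is a stereocentre. C6 is a methylene group between C7 and N1. N1 and N2 share the double bond, and each has one carbon neighbour.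

What becomes of the carbons? Take both nitrogens away and a chain of four remains, C6, C7, C3, C9: this is the diene `[CH2:6]=[C:7](/[CH:3]=[CH:9]\C)C[Si](C)(C)C`. C6 is now a methylene end. C9 stands at the other end with its methyl group and its hydrogen, and the stereocentre is gone. The double bond C3-C9 is drawn cis, with C7 and the methyl group on the same side. The trimethylsilylmethyl group stays on C7, and none of its bonds changes.

How do the electrons get there? Draw curved arrows and you need three pairs: the pair of C9-N2 goes to C9-C3, the double-bond pair of C3-C7 goes to C7-C6, and the pair of C6-N1 goes to N1-N2. Those arrows are bookkeeping: they tell you where the pairs end up, and nothing about timing.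

What does it cost to reach the saddle point between the ring and the two products?

No structure was relaxed in a solvent: each number there rests on single points at the gas-phase geometries and is set against the gas phase; energies are electronic, at B3LYP-D3(BJ)/def2-SVP, the barrier counted from the minimum at the reactant end of the path; 0.5 kcal/mol or less counts as about the same. For this step the calculation finds a barrier of 12.7 kcal/mol in the gas phase. Acetonitrile raises the barrier by 2.3 kcal/mol in the conductor-like model and raises it by 2.7 kcal/mol in SMD. Toluene raises the barrier by 1.3 kcal/mol in the conductor-like model and raises it by 1.4 kcal/mol in SMD. Of the two solvents in the conductor-like model, acetonitrile gives the higher barrier, by 1.0 kcal/mol. Charges are IAO charges. The labelled atoms are the ring atoms of the reactant as drawn, C3, C6, C7, C9, N1 and N2: C9-N2 and C6-N1 break, C9-C3 and C7-C6 gain double-bond character, N1-N2 gains triple-bond character, and C3-C7 drops to a single bond. The labelled atoms bear about as much charge, whatever its sign, at the transition state as at the reactant end of the path. Take 100 steps computed alike whose labelled atoms bear about as much charge, signs aside, at the transition state: acetonitrile in the conductor-like model lowers the barrier in 46 of them, leaves it about the same in 36 and raises it in 18; this step is among the 18 with the higher barrier; in SMD acetonitrile raises this step's barrier.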